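A: The forecaster saw this step: `[Br:1][CH2:4]CCC[N:7]1[C@H](CN([C@@H]2c3c(cccn3)CCC2)CCCCN)CN(CC1)C(=O)c1occc1>>C(N1CC[N+:7]2([CH2:4]CCC2)[C@@H](C1)CN(CCCCN)[C@@H]1c2c(cccn2)CCC1)(=O)c1occc1.[Br-:1]`. The forecaster thought that two neutral centres would become an ion pair. It judged this costly in the gas phase.

B: What do the structures themselves show?

A: As drawn, the step is a displacement of bromide by an amine of the same chain, which closes a ring. The drawn reactant has a six-membered ring bearing a four-carbon arm with a terminal bromine. The product has a second ring, five-membered, on the positively charged nitrogen. N7-C4 forms and C4-Br1 breaks.

B: Was the charge separation the forecaster's whole story?

A: The forecaster reasoned that several features should offset the cost. N7 should be a fairly nucleophilic amine, C4 should be an unhindered primary carbon, and bromide should be a good leaving group. The forecaster expected the short tether to bend the attack somewhat away from collinear, at a slight price. It also expected the primary amine on the other arm to stabilise the departing bromide electrostatically, and the charge developing at N7 should stay close to that bromide.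

B: And the look of the transition state?

A: The forecaster argued that the need to separate charge would make it late. It pictured the carbon-bromine bond as well stretched and N7-C4 as fairly short. The forecaster judged the barrier by setting that cost against those offsets.

B: What does the calculation give?

A: Both geometries and energies rest on OrbMol v2, a neural network potential. Numbers mean gas-phase electronic energy, measured from the reactant-side minimum. The step comes with a reaction energy that comes to -9.4 kcal/mol from start to end of the path, the products lying together as an ion pair.

B: How high is the saddle point?

A: The reactant faces a 21.9 kcal/mol barrier. The blind guess of 23.0 kcal/mol for the barrier proved 1.1 kcal/mol too high. The path started from a single starting conformer.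

B: Now the breaking bond.

A: The Wiberg bond orders are those of GFN2-xTB. The reactant has a C4-Br1 length of 1.96 Å at the path's reactant end. The transition state shows C4-Br1 with a bond order of 0.54 at the transition state and C4-Br1 measuring 2.51 Å at the saddle. The forecast of 2.56 Å for C4-Br1 proved 0.05 Å too long.

B: And the forming bond?

A: The product has N7-C4 measuring 1.51 Å at the path's product end. The saddle point shows N7-C4 with a bond order of 0.34 at the transition state and N7-C4 measuring 2.03 Å at the saddle point. The forecast of 2.08 Å for N7-C4 lay 0.05 Å too long. The potential was trained to match ωB97M-V with def2-TZVPD.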